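`CC(C)(C)/[C:8](=[CH:10]/[CH-:1][N+:2]#[C:7]C)[CH3:9]`

Notes to self, structures first. C8 carries a tert-butyl group and the methyl carbon C9, and it is double-bonded to C10. C10 is joined to C1, which holds the formal negative charge, and C1 is joined to N2, which holds the formal positive charge. N2 has a triple bond to C7, and C7 carries a methyl group of its own. H9 is one of the three hydrogens on C9. The chain C9, C8, C10, C1, N2, C7 has six atoms, and H9 has to get from one terminus of it to the other.

The step as drawn: `CC(C)(C)/[C:8](=[CH:10]/[CH-:1][N+:2]#[C:7]C)[CH3:9]>>CC(C)(C)[C:8](/[CH:10]=[CH:1]\[N:2]=[CH:7]\C)=[CH2:9]`

The step drawn here, read from left to right, is a [1,6] shift of hydrogen from a methyl group, cis to the dipole on the far carbon of the vinyl group, to the nitrile carbon of a C-vinyl nitrile ylide, giving a 2-azatriene.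

Reading the two sides against each other: H9-C9 breaks and H9-C7 forms. C9-C8 rises to a double bond, which leaves C9 as a methylene end on C8. C10-C1 rises to a double bond, C8-C10 drops to a single bond and N2-C7 drops from a triple to a double bond. N2-C1 is drawn single on both sides. C9 goes from three hydrogens to two, and C7 goes from none to one. C1 and C10 keep their one hydrogen each. The tert-butyl group stays on C8 and the methyl group stays on C7. The heavy-atom skeleton is the same on both sides, with H9 the one atom that changes partners. The right-hand side has no formal charges.

Conventions for these notes: what follows is electronic energy at B3LYP-D3(BJ)/def2-SVP in the gas phase, with each barrier counted from the minimum at the reactant end of the path, wherever nothing else is named. Also, the bond orders are of Wiberg's kind, in the IAO basis and the charges are IAO charges.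

H9-C7 and H9-C9 are the two bonds to watch. The point at 3% of the stretch of the path in which the bonds change has an electronic energy at B3LYP-D3(BJ)/def2-SVP in the gas phase of 4.5 kcal/mol above the minimum at the reactant end of the path, with 2.10 Å for H9-C7 (bond order 0.05), 1.11 Å for H9-C9 (0.89).

Where does the transition state lie? The transition state comes at 61% of the stretch of the path in which the bonds change.

How high is the barrier? The calculation gives a 10.8 kcal/mol barrier in electronic energy above the minimum at the reactant end of the path at B3LYP-D3(BJ)/def2-SVP in the gas phase. Beside it stands a 13.4 kcal/mol barrier in electronic energy above the minimum at the reactant end of the path at ωB97M-V/def2-TZVP//B3LYP-D3(BJ)/def2-SVP in the gas phase.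

How far have the forming and breaking bonds come at the saddle point? The two forming and breaking bonds have made 43% of their change in bond order at the transition state, on average: by that measure (under 40% early, over 60% late) it is central; where it lies on the way, in per cent of the stretch, is another measure. The path has a single stage.

Now the same two bonds, H9-C7 and H9-C9, beyond the transition state. The point at 76% of the stretch of the path in which the bonds change has an electronic energy at B3LYP-D3(BJ)/def2-SVP in the gas phase of 3.3 kcal/mol above the minimum at the reactant end of the path, with 1.15 Å for H9-C7 (bond order 0.75), 1.65 Å for H9-C9 (0.17).

The point at 76% of that stretch is not the path's end: its energy stands 22.0 kcal/mol above the minimum at the product end of the path. The calculation puts the whole step at a reaction energy of -18.7 kcal/mol in electronic energy between the minima at the two ends of the path at B3LYP-D3(BJ)/def2-SVP in the gas phase.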